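Here is the step on the board: `C[c:7]1[n:1][cH:5][cH:6][n:10][n:9]1.N#CC[CH:3]=[CH2:4]>>C[C@@:7]12[N:1]=[CH:5][C@@H:6]([N:10]=[N:9]1)[C@@H:3](CC#N)[CH2:4]2`. The step drawn here, read from left to right, is a Diels-Alder reaction of an azine with an alkene.

Which bonds have to be made, and which broken? You make two, C7-C4 and C6-C3, both between carbons. And broken? No pair of labelled atoms ends up unbonded, but C4-C3 drops to a single bond.

What are the molecules? On the left you have a six-membered ring of three nitrogens and three carbons, running C7, N1, C5, C6, N10, N9, and beside it an open-chain alkene. C7 carries a methyl group, while C5 and C6 each carry a hydrogen. In the alkene, C4 is a methylene end, and C3 carries a hydrogen and a cyanomethyl group.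

On the right stands one bicyclic molecule. Its bridgeheads are C7 and C6, linked by three two-atom bridges: N1 and C5, N9 and N10, C3 and C4. What has become of the ring bonds? N9-N10 and N1-C5 each rise to a double bond; C7-N9, C7-N1, N10-C6 and C5-C6 each drop to a single bond. And which end of the alkene went where? The methylene end C4 is joined to the methyl-bearing C7, and the cyanomethyl-bearing C3 is joined to C6, which keeps its hydrogen.

Each reaction energy is taken between the separate, relaxed molecules of the two sides; electronic energies in the gas phase are used throughout; one set of geometries, optimised at B3LYP-D3(BJ)/def2-SVP, serves both levels. For this step the calculation gives a reaction energy of -16.0 kcal/mol at M06-2X/def2-TZVP and of -18.9 kcal/mol at ωB97M-V/def2-TZVP; that is a shift of -2.9 kcal/mol. Over 586 counted steps of this class, the shift has its median at -3.1 kcal/mol; -3.7 kcal/mol to -2.6 kcal/mol holds eight of ten; this step is among those counted and lies inside that span. On a further step of the class, the estimate of the reaction energy at ωB97M-V/def2-TZVP is the value at M06-2X/def2-TZVP less 3.1 kcal/mol, usually to within 0.6 kcal/mol (how far the span above reaches from its median); the margin tells how well the one level can stand in for the other in this class, not how accurate either is. Worked on this step, -16.0 kcal/mol less 3.1 kcal/mol makes -19.1 kcal/mol, where ωB97M-V/def2-TZVP gives -18.9 kcal/mol; the difference, 0.2 kcal/mol, is inside the margin.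

How often such an estimate holds was counted on some computed cases of the class; for further cases it may hold less often.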